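Which bonds have to be made and broken in this reaction: `CC[N+:6](=[CH2:7])[O-:2].NC(=O)[CH:8]=[CH2:5]>>CC[N:6]1[CH2:7][C@@H:8](C(N)=O)[CH2:5][O:2]1`? As drawn, from left to right, this step is a 1,3-dipolar cycloaddition of a nitrone to an alkene. Two bonds have to form, C7-C8 and O2-C5, so let us begin by reading the two molecules that supply their atoms.

The nitrone `CC[N+:6](=[CH2:7])[O-:2]` offers you a chain of three atoms, C7, N6 and O2. C7 is a methylene carbon, double-bonded to N6. N6 carries a formal plus charge and an ethyl group. O2 is bonded to N6 alone and carries a formal minus charge. The alkene `NC(=O)[CH:8]=[CH2:5]` offers two carbons: C5, a methylene end, and C8, which bears one hydrogen and the primary amide group.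

What joins what? C7 of the nitrone bonds to C8 of the alkene, and O2 bonds to C5. Mark the pairing: the amide-bearing carbon meets the carbon end of the nitrone, and the methylene end of the alkene meets the oxygen.

And what is given up on the way? C7-N6 drops to a single bond, and C8-C5 drops to a single bond. Each of those atom pairs stays bonded, and N6-O2 is drawn single on both sides of the arrow.

How do the reacting atoms stand at the saddle point? They form a ring of five atoms there, with the shape endo and with the amide carbonyl group s-cis to the reacting C8-C5 double bond.

What do you hold at the end? You hold `CC[N:6]1[CH2:7][C@@H:8](C(N)=O)[CH2:5][O:2]1`, a saturated five-membered ring with nitrogen and oxygen side by side. Both formal charges are gone, and C8 is now a stereocentre bearing the amide group.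

Counted from the complex of the two partners: electronic energies, gas phase, geometries from B3LYP-D3(BJ)/def2-SVP throughout. The two molecules first bind to a complex that lies 8.6 kcal/mol below them at B3LYP-D3(BJ)/def2-SVP; from the separated molecules the saddle point stands at 1.4 kcal/mol: the barriers here count from the complex, where the climb starts. The depth of the complex is no sharp number here: in a double-zeta basis close partners borrow each other's basis functions, and that lowers both the complex and the transition state by a few kcal/mol against the separated molecules. +2.3 kcal/mol: by so much this step's barrier moves from B3LYP-D3(BJ)/def2-SVP, 10.0 kcal/mol, to ωB97M-V/def2-TZVP, 12.3 kcal/mol. The 386 steps of its class computed alike show +2.8 kcal/mol in the median for that change, eight of ten between +1.4 kcal/mol and +4.1 kcal/mol: this step lies inside that span. In eight of ten or more of these steps the class's median, added to the barrier at B3LYP-D3(BJ)/def2-SVP, gave the barrier at ωB97M-V/def2-TZVP to within 1.4 kcal/mol: on a next step of the class computed alike allow for that much. For this step the sum is 12.8 kcal/mol and the barrier at ωB97M-V/def2-TZVP 12.3 kcal/mol: 0.5 kcal/mol apart, within the allowance; without the median added the miss is 2.3 kcal/mol; this step is itself among the 386 steps counted.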